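We start at the ring methyl of `C(=O)(Nc1c(N2CCC3(CC2)OCCO3)c(C)ccc1)c1o[c:4]([NH:6][C:7](=[O:1])[CH3:3])[cH:2]c1`, case A, pass the piperidine ring with its spiro ketal, cross the first amide link into the furan, and arrive at C4, which carries N6. In `c1c(cccc1)/[CH:8]=[CH:12]/[C:13](=[O:14])[NH:9][c:15]1oc(n[n:10]1)-c1ccc2CCCCc2c1`, case B, we start at the phenyl ring, step along the alkene C8-C12 to C13, and reach N9, which sits on C15 of a five-membered ring holding one oxygen and two nitrogens; a tetrahydronaphthalene hangs from the far side of that ring. In each the step is a rotation around the bond from carbon to nitrogen in an N-aryl amide. At both axes the carbonyl carbon meets a nitrogen bearing one hydrogen and one ring carbon, and that ring carbon is bonded to a ring oxygen. The differences begin one bond out: C7 holds a methyl where C13 holds the alkene carbon C12, and C4 has the ring carbon C2 as a neighbour where C15 has the ring nitrogen N10. The origin of both energies and geometries is OrbMol v2, which is a neural network potential. We take case A first and follow its axis through the turn.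

In the first minimum C4 of case A stands on the side of O1, and in the second minimum H6 does. In the first minimum the dihedral angle O1-C7-N6-H6 of case A is about 180°, at the transition state 69°, in the second minimum about 0°, and in the first minimum the dihedral angle O1-C7-N6-C4 of case A is about 0°, at the transition state -57°, in the second minimum about 180°. At the saddle point C4 and H6 of case A straddle the carbonyl plane and lean toward O1. C7-N6 of case A reads 1.47 Å at the saddle, against 1.37 Å in the first minimum and 1.39 Å in the second minimum. The angle sum at N6 of case A reads about 335° at the saddle point, against 360° in the first minimum and 360° in the second minimum. C7-O1 of case A moves from 1.21 Å through 1.19 Å in the transition structure to 1.21 Å, and C7-C3 of case A goes from 1.51 Å in the first minimum to 1.49 Å at the transition state and to 1.50 Å in the second minimum. A turn about N6-C4 of case A comes with the motion: the departure from flat about N6-C4 of case A goes from about 0° in the first minimum to about 45° at the transition state and to about 55° in the second minimum.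

Now we walk the other axis in the same order. The side of O14 of case B is held by C15 in the first minimum and by H9 in the second minimum. In the first minimum the dihedral angle O14-C13-N9-H9 of case B is about 170°, at the saddle point 64°, in the second minimum about 10°, and the dihedral angle O14-C13-N9-C15 of case B reads -62° in the transition structure, against about 5° in the first minimum and about 180° in the second minimum. At the saddle point both groups on N9 of case B lean toward O14, one on each face of the carbonyl plane. C13-N9 of case B reads 1.47 Å at the transition state, against 1.39 Å in the first minimum and 1.40 Å in the second minimum. In the first minimum the sum of the three bond angles at N9 of case B is 359°, at the transition state about 335°, in the second minimum 360°. C13-O14 of case B moves from 1.21 Å through 1.20 Å at the saddle point to 1.21 Å. N9-C15 of case B turns as well on the way: the tilt about N9-C15, counted from flat, of case B reads about 40° at the transition state, against about 25° in the first minimum and about 25° in the second minimum. In the first minimum the departure from flat about C13-C12 of case B is about 5°, at the saddle point about 0°, in the second minimum about 10°. The potential imitates ωB97M-V in def2-TZVPD. Now we turn to the energies. Numbers mean gas-phase electronic energy, counted from the starting form. We find a climb of 16.9 kcal/mol to the saddle point for case A, and the other drawing gives a saddle point 11.8 kcal/mol above the start for case B. One starting conformer of each molecule was followed. The step of case A ends 2.3 kcal/mol above its start, which leaves 14.6 kcal/mol for the reverse step of case A. Each molecule has a single located transition state here, and others may exist. The end of case B lies at 0.3 kcal/mol against the start, which counts as level. From case B to case A the barrier goes up by 5.1 kcal/mol. We look back along both drawings, from the methyl on C7 and the alkene on C13 out to the far rings. These molecules differ in more than the groups beside the axis.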